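`N[C:5](O)=[O:3].[H]/N=[N:1]/[CH2:6]C`

Which bonds change when these two small molecules meet, and how high is the barrier of that step?

Begin with the ring of four atoms at the saddle point, N1, C5, O3 and C6, and with the reaction as drawn: `N[C:5](O)=[O:3].[H]/N=[N:1]/[CH2:6]C>>[H]/N=[N:1]\[C:5](N)(O)[O:3][CH2:6]C`. In this step a carbon-nitrogen bond forms, a carbon-oxygen bond forms, a carbon-nitrogen bond breaks and a carbon-oxygen double bond becomes a single bond; the steps of its class, steps that start from two molecules, taken from a public data set and computed anew, all share this pattern of bonds between the same elements. Membership goes by the changing bonds and by which of them share an atom, not by what else the molecules bear; the largest member has 10 non-hydrogen atoms.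

Now take the two molecules one at a time. The acid `N[C:5](=[O:3])O` is carbamic acid. Its one carbon, C5, bears an amino group, a hydroxyl group and the doubly bonded oxygen O3. The other molecule, `[H]/N=[N:1]/[CH2:6]C`, is ethyldiazene, two nitrogens joined by a double bond. One nitrogen bears a hydrogen. The other, N1, bears the ethyl group through its methylene carbon C6, and C6 in turn bears a methyl group and two hydrogens.

Next, ask of each reacting atom what it gains and what it gives up. N1 holds C6 in the reactant, and the C6-N1 bond breaks. The N1-C5 bond forms, joining this nitrogen to the carbon of the acid. At the oxygen, the C5-O3 bond drops to a single bond, and the C6-O3 bond forms.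

The product, `[H]/N=[N:1]\[C:5](N)(O)[O:3][CH2:6]C`, is new in two bonds: C5 now bears four singly bonded neighbours, namely N1, the amino nitrogen, the hydroxyl oxygen and O3, and O3 now bears the ethyl group.

In this class two molecules meet at the saddle point; its barriers here are measured from the separated molecules, at B3LYP-D3(BJ)/def2-SVP, on that level's own geometries and harmonic frequencies, each gas ideal at 1 atm, 298.15 K. A Gibbs free energy of activation adds to the electronic barrier the changes in zero-point energy, thermal enthalpy and, times minus the temperature, entropy. In electronic energy the barrier is 72.4 kcal/mol, in free energy 84.4 kcal/mol: this step's correction comes to +12.0 kcal/mol. At the saddle point the two partners travel and tumble as one body; the free motion that is lost shows in the entropy term, +13.2 kcal/mol by itself. Four in five of 120 counted steps of the class show a correction from +11.8 kcal/mol to +15.4 kcal/mol, median +14.0 kcal/mol; this step's correction lies inside that range. With 14.0 kcal/mol added, the electronic barrier met the barrier in free energy within 2.2 kcal/mol in at least four of five counted steps; the same serves for a further step of the class. Here: 72.4 kcal/mol plus 14.0 kcal/mol makes 86.4 kcal/mol, against 84.4 kcal/mol computed: 2.0 kcal/mol apart, inside the margin.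

How often such an estimate holds was counted on some computed cases of the class; for further cases it may hold less often.

With the geometries unchanged, a better level, ωB97M-V/def2-TZVP, gives this step an electronic barrier of 79.5 kcal/mol.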